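The question is what "the barrier" of the step `[CH:7]#[N+:6][S-:4].CO[C@H](C)[CH:8]=[O:5]>>CO[C@H](C)[C@H:8]1[S:4][N:6]=[CH:7][O:5]1` means, given that one saddle point can be quoted as several numbers.

On the left, C7 carries one hydrogen and a triple bond to N6. N6 carries the formal positive charge and is bonded to S4, which carries the formal negative charge. C7 and S4 are the two ends of this three-atom chain. In the other molecule, O5 and C8 are the two atoms of the aldehyde group; C8 also carries a hydrogen and stands next to a stereocentre with a methoxy group and a methyl group. As drawn, from left to right, this step is a 1,3-dipolar cycloaddition of a nitrile sulfide to a carbonyl group. The new bonds are C7-O5 and S4-C8. O5-C8 drops to a single bond, and C7-N6 is drawn double in the product. The product `CO[C@H](C)[C@@H]1OC=NS1` holds a five-membered ring.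

How high is the saddle point, which kind of energy is meant, and from which zero is it counted? Unless something else is named, an energy here is an electronic energy at ωB97M-V/def2-TZVP on geometries from B3LYP-D3(BJ)/def2-SVP in the gas phase, and a barrier is counted from the separated molecules. On that footing the calculation gives a barrier in electronic energy above the separated molecules at ωB97M-V/def2-TZVP//B3LYP-D3(BJ)/def2-SVP in the gas phase that comes to 4.0 kcal/mol.

Zero-point energy is the vibrational energy that a molecule keeps even in its lowest vibrational state. With this term the step has a barrier in electronic energy with zero-point energy above the separated molecules at ωB97M-V/def2-TZVP//B3LYP-D3(BJ)/def2-SVP in the gas phase that comes to 5.9 kcal/mol. Enthalpy is the next kind, with a barrier in enthalpy above the separated molecules at ωB97M-V/def2-TZVP//B3LYP-D3(BJ)/def2-SVP in the gas phase that comes to 4.8 kcal/mol. Free energy comes next, and its harmonic form brings a barrier in free energy (harmonic, 1 atm) above the separated molecules at ωB97M-V/def2-TZVP//B3LYP-D3(BJ)/def2-SVP in the gas phase that comes to 17.1 kcal/mol. The treatment of the low modes is the next choice, and it leads to a barrier in free energy (low modes after Grimme, 1 atm) above the separated molecules at ωB97M-V/def2-TZVP//B3LYP-D3(BJ)/def2-SVP in the gas phase that comes to 17.5 kcal/mol. The last choice is the standard state. Here the harmonic treatment yields a barrier in free energy (harmonic, 1 M) above the separated molecules at ωB97M-V/def2-TZVP//B3LYP-D3(BJ)/def2-SVP in the gas phase that comes to 15.2 kcal/mol. The low-mode treatment yields a barrier in free energy (low modes after Grimme, 1 M) above the separated molecules at ωB97M-V/def2-TZVP//B3LYP-D3(BJ)/def2-SVP in the gas phase that comes to 15.6 kcal/mol.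

So far the count began at the separated molecules. What becomes of the barrier when the count begins at the complex that the two partners form? From there the calculation has a barrier in electronic energy above the complex of the two partners at ωB97M-V/def2-TZVP//B3LYP-D3(BJ)/def2-SVP in the gas phase that comes to 9.8 kcal/mol. The same zero brings a barrier in free energy (harmonic, 1 M) above the complex of the two partners at ωB97M-V/def2-TZVP//B3LYP-D3(BJ)/def2-SVP in the gas phase that comes to 13.0 kcal/mol. How far apart do the two zeros lie? Counted from the complex of the two partners the barrier in electronic energy at B3LYP-D3(BJ)/def2-SVP in the gas phase is 7.2 kcal/mol higher than counted from the separated molecules. The depth of the complex is no sharp number here: in a double-zeta basis close partners borrow each other's basis functions, and that lowers both the complex and the transition state by a few kcal/mol against the separated molecules.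

Where does the step lead? The path shows a reaction energy of -30.3 kcal/mol in electronic energy between the minima at the two ends of the path at B3LYP-D3(BJ)/def2-SVP in the gas phase. The step reaches a reaction energy of -38.3 kcal/mol in electronic energy between the minima at the two ends of the path at ωB97M-V/def2-TZVP//B3LYP-D3(BJ)/def2-SVP in the gas phase.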